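You asked how steep this step is, and the answer starts with what sits next to the metal: `Fc1ccc([C:2](C[C@@H]2CCCN(CC3CC3)C2)=[O:5])cc1.[RuH:4]<-1<-2<-3<-4<-56(<-[cH]7[cH]5[c]1(C)[cH]4[cH]2[c]37C(C)C)<-[NH2:3]CC[N]6S(=O)(=O)C>>Fc1ccc([C@H:2](C[C@@H]2CCCN(CC3CC3)C2)[OH:5])cc1.[Ru:4]<-1<-2<-3<-4<-56(<-[cH]7[c]5(C(C)C)[cH]1[cH]2[c]3(C)[cH]74)[NH:3]CC[N]6S(=O)(C)=O`. In the starting complex Ru4 holds cymene and a mesylated ethylenediamine. The metal also holds H4, and N3 of the diamine carries H3. In the ketone, C2 is bonded to O5, to a fluorinated aryl ring and to a methylene group that leads to a piperidine ring with a cyclopropylmethyl group on its nitrogen. The step is the reduction of a carbonyl group by a ruthenium hydride and the amine bound beside it. As drawn, C2-H4 and O5-H3 form, and Ru4-H4 and N3-H3 break. After the step the ketone has become a secondary alcohol, and the diamine nitrogen N3 has lost H3. The origin of the coordinates and energies is a neural network potential named OrbMol v2. At the start and at the end the two molecules form one complex. The aromatic ring on C2 faces the ring ligand of Ru4, and the opposite arrangement was not computed.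

The forecaster saw the drawing, the kind of step, the method and a note on the starting form, but no number. The forecaster reasoned that H4 would pass to C2 while H3 moved to O5 in one uneven outer-sphere event, with the hydride leading and the proton following, probably after the saddle point. It judged that the mesyl group pulled electron density from the metal, which made H3 more acidic and steadied the amido form after the step, at a slight cost to the hydride. It expected the fluorinated ring to keep C2 electrophilic, the alkyl neighbour to add only modest bulk, and the distant basic amine to add little beyond some conformational strain or weak contacts. It reasoned that a dispersive and weakly electrostatic contact between the aryl group and the cymene ring would lower the saddle point. It also reasoned that counting from a bound minimum, with the hydrogen bond from H3 to O5 already in place, carried no entropy penalty, and it committed to a low barrier. It judged that trading a metal hydride and a carbonyl pi bond for a carbon-hydrogen bond and an alcohol was offset by an electron-poor metal, only partly relieved by nitrogen donation, and it expected a slightly uphill step. At the transition state it expected C2-H4 to remain well stretched and Ru4-H4 to sit only modestly beyond a normal hydride bond.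

Turn now to the calculation itself. OrbMol v2 was fitted to ωB97M-V/def2-TZVPD; a small network trained at that level on similar steps corrected the electronic energies. Zero-point energy is not part of the electronic energies, while a hydrogen moves in this step. Counting starts at the first minimum, with gas-phase electronic energy. The step takes a climb of 21.3 kcal/mol to the saddle point. The start is one located arrangement of the partners, in one conformer, which need not be the lowest. On the barrier the forecaster named 7.0 kcal/mol, which is 14.3 kcal/mol too low. Counted from the start, the final form is 10.2 kcal/mol higher. On the end minus the start the forecaster named 3.0 kcal/mol, which is 7.2 kcal/mol too low. That leaves a return barrier of 11.1 kcal/mol.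

Now the geometry. At the transition state C2-H4 is 1.23 Å; for C2-H4 at the saddle point the forecast was 1.58 Å, 0.35 Å too long. Ru4-H4 stands at 1.88 Å at the saddle point; the guess for Ru4-H4 at the saddle, 1.74 Å, proved 0.14 Å too short. At the saddle point O5-H3 stands at 1.30 Å, and N3-H3 reads 1.20 Å at the transition state. O5-C2 reads 1.34 Å in the transition structure, and Ru4-N3 comes to 2.09 Å at the saddle. At the saddle point the angle Ru4-H4-C2 comes to 138°, and at the saddle point the angle N3-H3-O5 comes to 162°. At the saddle point the hydride lies nearer to carbon than to the metal but still bridges both, and the proton is on the move. A stop on the way, at an ion pair in which only the hydride has moved, is not ruled out by this method, and it would mean a second saddle point. No bond lengths are given for the start and the end, as too few were checked.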